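Notes on one blind forecast. Whoever made it had the structures, the bonds that change, the level, the medium and the question, and none of the calculation's numbers. The step on the table:

`COC(=O)Oc1ccc(/[N:9]=[C:7](\C)[N:2]=[N+:8]=[N-:5])cc1>>COC(=O)Oc1ccc(-[n:9]2[c:7](C)[n:2][n:8][n:5]2)cc1`

The step drawn here, read from left to right, is an azide-tetrazole ring closure.

Reading the drawing. On the left, N9 carries the aryl ring, and the carbonate ester sits para to that nitrogen on the ring. C7 carries the methyl group, and the chain N2, N8, N5 hangs on C7. The product on the right holds a five-membered ring. N9-N5 forms, and it is the one new bond. Nothing is marked as breaking. The other bonds on the list are C7-N2, N9-C7 and N8-N5, and these change in order alone.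

Now the forecaster's line of thought. The forecaster reasoned, mistakenly, that the drawing puts N9 anti to the azide chain, so that the chain would have to swing round before N5 could reach N9; in fact the drawing puts the aryl ring anti to the chain and leaves the rotation about C7-N2 open. On the forecaster's reading, the cost of that swing should count into the barrier from the reactant minimum and should push it up. The forecaster thought the carbonate ester would make N9 slightly less nucleophilic and would add a little more. The methyl group on C7 should help only marginally. The forecaster argued that a strongly exothermic closure should have an early saddle point. The new bond should still be long there, with the product bond at one end of the scale and the approached reactant separation at the other. The forecaster concluded that the transition state would be early, with a moderate barrier.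

On to the calculation. What does the path look like? The path runs in one stage.

How high is the climb? The convention for these notes: what follows is electronic energy at ωB97M-V/def2-TZVP on geometries from B3LYP-D3(BJ)/def2-SVP in the gas phase wherever nothing else is named, with each barrier counted from the minimum at the reactant end of the path.

Keeping the structures of the saddle point and of the minima on both sides as B3LYP-D3(BJ)/def2-SVP gave them, the barrier in electronic energy above the minimum at the reactant end of the path in the gas phase is 14.1 kcal/mol at B3LYP-D3(BJ)/def2-SVP, 14.7 kcal/mol at PBE0-D3(BJ)/def2-TZVP, 15.3 kcal/mol at ωB97X-D/6-311+G(d,p), 16.3 kcal/mol at ωB97X-D/def2-TZVP and 15.0 kcal/mol at ωB97M-V/def2-TZVP.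

The blind forecast of 24.0 kcal/mol for the barrier in electronic energy above the minimum at the reactant end of the path at ωB97M-V/def2-TZVP//B3LYP-D3(BJ)/def2-SVP in the gas phase lies 9.0 kcal/mol over the calculated value.

For the whole step the calculation has a -18.0 kcal/mol reaction energy in electronic energy between the minima at the two ends of the path at ωB97M-V/def2-TZVP//B3LYP-D3(BJ)/def2-SVP in the gas phase.

Next, the continuum models. Going from the gas phase to a conductor-like polarizable continuum model of acetonitrile at B3LYP-D3(BJ)/def2-SVP, in electronic energy, moves the barrier, counted from the minimum at the reactant end of the path, by 0.3 kcal/mol, which counts as about the same. Going from the gas phase to a conductor-like polarizable continuum model of toluene at B3LYP-D3(BJ)/def2-SVP, in electronic energy, moves the barrier, counted from the minimum at the reactant end of the path, by 0.2 kcal/mol, which counts as about the same. Going from the gas phase to the SMD (solvation model based on density) continuum model of toluene at B3LYP-D3(BJ)/def2-SVP, in electronic energy, moves the barrier, counted from the minimum at the reactant end of the path, by 0.8 kcal/mol, which counts as about the same.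

Then the geometry of the closing ring, and how far each bond has come. For the terms used from here on, by bond order is meant the Wiberg bond order in the IAO basis, by charge the IAO charge, at B3LYP-D3(BJ)/def2-SVP.

The optimised saddle point has N9-N5 at 2.17 Å at the transition state. On that distance, the forecast of 2.05 Å for N9-N5 is 0.12 Å shorter than the calculated value and counts as a hit. The finished ring has N9-N5 at 1.36 Å at the product end of the path.

Charges come in pairs here: -0.32 e on N9 at the reactant end of the path beside -0.24 e on N9 at the transition state. The partner atom gives -0.12 e on N5 at the reactant end of the path beside -0.07 e on N5 at the transition state.

Now the four bonds on the list. The forming bond comes in as N9-N5 with a bond order of 0.33, beside C7-N2 with a bond order of 1.15. The remaining two are N9-C7 with a bond order of 1.68 and N8-N5 with a bond order of 2.21. N9-N5 stands at 25% of its change in bond order.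

As for the position along the path, the blind forecast that the transition state would be early holds: the saddle point is early.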